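Which groups sit at the reacting atoms of `C[O:6][C:7](C)(C)[CH:8]1O[O:3]1>>C[O:6][C@H:8]1O[O:3][C:7]1(C)C`? On the left, C7 bears a methoxy group, bound through O6, and two methyl groups. Its neighbour C8 bears one hydrogen and belongs to a three-membered ring, a dioxirane, with O3 and a second, unlabelled oxygen atom.

The steps of one class all share one pattern of changing bonds between the same elements; in this step two carbon-oxygen bonds form and two carbon-oxygen bonds break; the members are steps that start from one molecule, taken from two public data sets and computed anew. The class takes in which changing bonds share an atom and leaves out all else in a structure; in size the members go up to 9 non-hydrogen atoms.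

Which bonds change, and between which atoms? O6 is attached to C7 on the left and to C8 on the right: C7-O6 breaks and C8-O6 forms. O3 makes the opposite exchange: C8-O3 breaks and C7-O3 forms. These four bonds join C7, O6, C8 and O3 in a closed path, and at the saddle point these reacting atoms form a ring of four atoms.

What is new in the product? In place of the three-membered ring, `C[O:6][C@H:8]1O[O:3][C:7]1(C)C` holds a four-membered ring, a dioxetane, made of C7, C8, O3 and the unlabelled oxygen. C8 now bears the methoxy group, one hydrogen and the unlabelled oxygen, and it is drawn with a defined configuration. C7 now bears O3 and the two methyl groups.

Gas phase, electronic energies, barriers from the minimum at the reactant end of the path; the geometries come from B3LYP-D3(BJ)/def2-SVP.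

From M06-2X/def2-TZVP to ωB97M-V/def2-TZVP this step's barrier goes from 73.7 kcal/mol to 68.4 kcal/mol: by -5.3 kcal/mol. In its class, 127 steps computed alike, the same change comes to -5.4 kcal/mol in the median and to between -6.3 kcal/mol and -3.8 kcal/mol in eight of ten: this step lies inside that span. For a next step of this class computed alike: add the class's median to the barrier at M06-2X/def2-TZVP and allow for 1.6 kcal/mol: in eight of ten or more of these steps the sum lay that near the barrier at ωB97M-V/def2-TZVP. With nothing added this step's barriers at M06-2X/def2-TZVP and at ωB97M-V/def2-TZVP lie 5.3 kcal/mol apart; with the median added the sum reads 68.3 kcal/mol and misses by 0.1 kcal/mol: within the allowance. This step is itself among the 127 steps counted.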